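Look at the two structures with me. The forecaster thought at once of an internal redox step, in which one part of the molecule would be oxidised while another would be reduced.

Here is the reactant, `[H]/[N:4]=[C:8](\C)C(=C)[CH:5](N)[OH:1]`, and here is the product, `C=C([C:5](N)=[O:1])[CH:8](C)[NH2:4]`. What has to change between them? Read it off the drawings. C5 carries a hydrogen, H5, a hydroxyl group and an amino group. C8 is the imine carbon, and it carries a methyl group. The two carbons are joined through the carbon that bears the methylene group. C5-H5 breaks and C8-H5 forms. O1-H1 breaks and N4-H1 forms. C5-O1 rises to a double bond and C8-N4 drops to a single bond. The reacting atoms form a ring of six at the saddle point.

Now the reasoning from the structures alone. The forecaster pictured H5 as a hydride-like atom going from carbon to carbon and H1 as a proton going from oxygen to nitrogen. It reasoned that the two transfers would be coupled through the carbon backbone. The forecaster judged the product to be much the more stable side, and it thought that this would pull the transition state toward the reactant. Against that, it argued that a hydride shift over an intervening carbon should demand distortion and a fairly symmetrical bridge. So the transition state was expected to be central. The forecaster reasoned that the proton transfer should be the easier of the two, and it expected the new bond to nitrogen to be the shorter and the new bond to carbon to be stretched. For the barrier, the forecaster thought that the amino and methyl groups would stabilise the developing charges. It therefore expected a value above that of a plain proton shift and below that of a bare hydride migration.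

What does the saddle point look like? The calculation gives 1.50 Å for C5-H5 and 1.70 Å for O1-H1 and 1.94 Å for C8-H5 and 1.05 Å for N4-H1 at the transition state. You will want bond orders next, and one convention goes with them: charges are IAO charges and bond orders are Wiberg bond orders in the IAO basis, at B3LYP-D3(BJ)/def2-SVP on the data set's geometries. How far has each hydrogen come? For the proton, O1-H1 has made 86% of its change in bond order at the transition state, and N4-H1 has made 82% of its change in bond order. For the hydrogen between the carbons, C5-H5 has made 51% of its change in bond order, and C8-H5 has made 23% of its change in bond order. Set the two new bonds side by side: the bond order of C8-H5 at the transition state, 0.21, is smaller than that of N4-H1, 0.75. And the two heavy-atom bonds? The calculation gives C5-O1 with a bond order of 1.39 at the transition state and C8-N4 with a bond order of 1.48. What about the picture of a hydride and a proton? The charges come out as -0.14 e on H5 and 0.30 e on H1. Over the four bonds, the four forming and breaking bonds have made 60% of their change in bond order on average.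

Now the energies, and a convention for them too: energies are given in electronic energy at B3LYP-D3/TZVP in the gas phase, unless something else is named, and a barrier is counted from the reactant as the data set optimised it on its own. The RGD1 data set gives the energies, at B3LYP-D3/TZVP; ours, on the set's geometries, are the bond orders and charges, at B3LYP-D3(BJ)/def2-SVP; the set assigned the saddle point to this reaction with a trained classifier, and it reports no path followed from it at a DFT level. The data set lists this step in the opposite direction: the side told here as the reactant is the one that it lists as the product, and the barrier told here is counted from the data set's own energies of the saddle point and of that side. How high is the climb? The calculation gives a 49.6 kcal/mol barrier in electronic energy at B3LYP-D3/TZVP in the gas phase (above the reactant as the data set optimised it on its own). Between the two sides it gives a -21.6 kcal/mol reaction energy in electronic energy at B3LYP-D3/TZVP in the gas phase (between the molecules of the two sides, each as the data set optimised it on its own). For the way back it gives a 71.2 kcal/mol reverse barrier in electronic energy at B3LYP-D3/TZVP in the gas phase (above the product as the data set optimised it on its own).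

You can now go through the items one by one. On the new bond to carbon: the blind forecast of 1.42 Å for C8-H5 at the transition state came out 0.52 Å too short. On the new bond to nitrogen: the forecast of 1.28 Å for N4-H1 came out 0.23 Å too long. On the position of the saddle point: the blind forecast that the transition state would be central does not hold: this is a late transition state. On the barrier: the blind forecast of 32.0 kcal/mol for the barrier in electronic energy at B3LYP-D3/TZVP in the gas phase (above the reactant as the data set optimised it on its own) came out 17.6 kcal/mol too low.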